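`[cH:3]1[cH:7][cH:6][n:8][n:1][cH:10]1.CCOC(=O)/[CH:9]=[CH:4]/C>>CCOC(=O)[C@@H:9]1[C@@H:10]2[CH:3]=[CH:7][C@@H:6]([N:8]=[N:1]2)[C@H:4]1C`

`[cH:3]1[cH:7][cH:6][n:8][n:1][cH:10]1.C/[CH:4]=[CH:9]/C>>C[C@H:4]1[C@@H:6]2[CH:7]=[CH:3][C@@H:10]([N:1]=[N:8]2)[C@@H:9]1C`

One class holds both reactions shown: taken from left to right as drawn, either one is a Diels-Alder reaction of an azine with an alkene or allene.

Both left-hand sides hold the same azine, a six-membered ring with two adjacent nitrogen atoms, beside an alkene. The ring runs C3, C7, C6, N8, N1, C10, and the alkene joins C4 and C9 by a double bond, with a methyl group on C4. Each right-hand side is one molecule, in which C6 and C10 are linked by three bridges of two atoms each: C7 and C3, N8 and N1, C4 and C9. C6-C4 and C10-C9 are the new bonds. C4-C9 drops to a single bond, as do C6-N8, N1-C10, C7-C6 and C3-C10, while N8-N1 and C3-C7 each rise to a double bond. The one group that is changed stands on C9: the ethoxycarbonyl member has an ethoxycarbonyl group there, joined through its carbonyl carbon, and the methyl member has a methyl group. On the left-hand side this group sits on an atom of the alkene double bond. On the right-hand side it sits on C9 of the bridge, an atom of the new bond C10-C9, next to C10 and C4.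

The structures of reactants and products were optimised once, at B3LYP-D3(BJ)/def2-SVP, and their harmonic frequencies come from that level too; right-hand side less left-hand side, taken between the separate, relaxed molecules of the two sides: that is either member's reaction energy; the four reaction energies are computed at B3LYP-D3(BJ)/def2-SVP for the gas phase; reaction energies are ranked with their signs, the more negative being the lower, and not ranked at 1.0 kcal/mol or less apart; a molecule's zero-point-corrected energy takes in, beside the electronic energy, the energy that its harmonic vibrations keep at absolute zero. In electronic energy the ethoxycarbonyl member shows a reaction energy of -5.8 kcal/mol, the methyl member one of -7.6 kcal/mol; the difference comes to 1.8 kcal/mol, and the lower value belongs to the methyl member. For the reaction energy in the zero-point-corrected energy the calculation returns -2.1 kcal/mol for the ethoxycarbonyl member and -3.3 kcal/mol for the methyl member; the difference comes to 1.2 kcal/mol, and the lower value belongs to the methyl member. The methyl member's reaction energy less the ethoxycarbonyl member's equals the energy of an exchange on paper, in which the methyl member's reaction runs forwards and the ethoxycarbonyl member's backwards. On going from electronic energy to the zero-point-corrected energy the reaction energy of the ethoxycarbonyl member shifts by +3.7 kcal/mol, the one of the methyl member by +4.3 kcal/mol: the difference goes from -1.8 kcal/mol to -1.2 kcal/mol, a change of 0.6 kcal/mol. For this class the count runs over 319 pairs, which draw on 277 reactions: by size, reaction energies shift by 4.3 kcal/mol in the median and differences change by 0.3 kcal/mol; eight in ten differences change by no more than 0.6 kcal/mol; ranking is possible in electronic energy for 233 pairs: in the zero-point-corrected energy the ranking comes out the same in 214, opposite in none, too close to call in 19; this pair was itself counted for the class. In the case of one more pair from this class, take the difference as it stands in electronic energy and use that value in the zero-point-corrected energy: eight pairs out of ten stay within 0.6 kcal/mol; in 214 of the 233 ranked pairs the lower member stays the same; a difference changes by 0.3 kcal/mol in the median, a reaction energy on its own shifts by 4.3 kcal/mol: at least twice as much; whether the harmonic treatment is right in itself, these counts do not say. The rule, applied to this pair, misses by 0.6 kcal/mol, within the 0.6 kcal/mol allowed; the ranking is the same both times: the methyl member lies lower in electronic energy and in the zero-point-corrected energy.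

How often such an estimate holds was counted on some computed cases of the class; for further cases it may hold less often.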